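Notes to self on the ring closure of `O/[CH:3]=[CH:2]/[N:6]=[N+:5]=[CH-:4]` to `O[CH:3]1[CH:4]=[N:5][N:6]=[CH:2]1`.

What the drawing shows. The chain runs C4, N5, N6, C2, C3, and all five atoms carry labels. C4 is the terminal carbon with the formal negative charge, and its neighbour N5 holds the formal positive charge. N6 links that unit to the alkene C2-C3. The hydroxyl group sits on C3, the alkene end away from nitrogen. C4 and C2 each carry one hydrogen and nothing else.

In the product C3 is bonded to C4, so the chain has become a ring of five atoms, and the formal charges are gone. C3 still bears the hydroxyl group and now has four single bonds. The new bond is C3-C4, the only bond that forms; nothing breaks. Around it the drawn bonds shift. C3-C2 drops to a single bond. C2-N6 rises to a double bond. N6-N5 drops to a single bond. At the transition state the reacting atoms form a ring of five atoms.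

Questions to carry along the path. How long is C3-C4 near the top of the climb, and how much bond is there? Where in the stretch of bond change does the transition state lie? How high is the top? Where does the forming bond reach its midpoint, and what is the energy there?

Two conventions to fix now. On energies: barriers are counted from the minimum at the reactant end of the path; unless something else is named they are given in electronic energy, in the gas phase, at B3LYP-D3(BJ)/def2-SVP. On bonding: the bond orders are of Wiberg's kind, in the IAO basis.

Start from the reactant end and watch the gap between C3 and C4. In the calculation, 25% into the stretch of the path in which the bonds change, the electronic energy at B3LYP-D3(BJ)/def2-SVP in the gas phase stands at 17.6 kcal/mol above the minimum at the reactant end of the path; C3-C4 is 2.45 Å long (bond order 0.27).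

Next, the location of the saddle point itself. Computed along the same path, the transition state lies at 29% of the stretch of the path in which the bonds change. As a verdict on position, judged by how far the bond changes have come, the transition state is early. As for the profile, the path has a single stage.

Now the height. The climb comes out as a barrier of 17.7 kcal/mol in electronic energy above the minimum at the reactant end of the path at B3LYP-D3(BJ)/def2-SVP in the gas phase. A single-point energy on the same geometries gives a barrier of 13.8 kcal/mol in electronic energy above the minimum at the reactant end of the path at ωB97M-V/def2-TZVP//B3LYP-D3(BJ)/def2-SVP in the gas phase.

Past the top, keep looking at the same carbon-carbon contact and ask where its bond order reaches the midpoint. For that bond, C3-C4 is half changed at 49% of the stretch of the path in which the bonds change. The optimised path there looks like this: 49% into the stretch of the path in which the bonds change, the electronic energy at B3LYP-D3(BJ)/def2-SVP in the gas phase stands at 13.3 kcal/mol above the minimum at the reactant end of the path; C3-C4 is 2.16 Å long (bond order 0.54).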